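`c1c[cH:3][c:1]([c:4](c1Cl)[Cl:9])-[c:7]1[c:6]([CH3:5])nc(c([n:2]1)CO)N1CCC2(CC1)OC[C@H]([C@H]2N)C`

A: Start with the groups around the moving bond, C7-C1, which joins the pyrazine ring to the phenyl ring in this molecule: `c1c[cH:3][c:1]([c:4](c1Cl)[Cl:9])-[c:7]1[c:6]([CH3:5])nc(c([n:2]1)CO)N1CCC2(CC1)OC[C@H]([C@H]2N)C`.

B: Next to the axis, C6 bears a methyl group, N2 is bare, C4 bears a chlorine and C3 bears a hydrogen.

A: Coordinates and energies were obtained with a neural network potential, OrbMol v2.

B: And what does the motion amount to?

A: No bond forms or breaks: this is the passage of two linked aromatic rings through a common plane.

B: Away from that bond, the pyrazine carbon beside the unlabelled ring nitrogen carries a piperidine through its nitrogen, and that piperidine is spiro-joined to an oxolane ring with methyl and amino groups. The pyrazine carbon beside N2 carries a hydroxymethyl group, and a further chlorine sits on the phenyl carbon beside C4.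

A: The forecaster took the flat form on this path as the kinder arrangement, with methyl set against hydrogen and chlorine against nitrogen, so that the bulky groups never met. It still charged a penalty for the methyl group pressing on the hydrogen of C3. It charged a comparable one for the lone pair of N2 repelling the electron-rich chlorine. It then credited some relief from angles opening at C7 and C1, from the methyl group rotating to straddle the contact, and from a little conjugation regained in the flat form. For the start, it reasoned that chlorine and methyl forced the rings well out of plane, while the open nitrogen side and leftover conjugation held them short of perpendicular.

B: Which way do the rings pass each other?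

A: At the saddle point C6 faces C3 and N2 faces C4. The twist of one ring against the other reads 3° at the transition state, against about 70° before the turn and about 70° after the turn.

B: How did the forecast do on the starting twist?

A: On the twist at the start the forecaster offered 66°, which is about 4° too narrow.

B: Which contacts tighten on the way through?

A: At the transition state, where C6 meets C3, H5···H3 is down to 1.97 Å. At the transition state, where N2 meets C4, N2···Cl9 is down to 2.80 Å.

B: Does the frame give way anywhere?

A: The angle C6-C7-C1 passes from 123° before the turn to 127° in the transition state and to 123° after the turn. C7-C1 is 1.49 Å before the turn, 1.50 Å at the saddle and 1.49 Å after the turn. At the saddle point the torsion C6-C7-C1-C4 comes to 177°.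

B: What does the passage cost?

A: Counting starts at the starting form, in gas-phase electronic energy, except where stated.

B: The calculation puts the passage at a 12.5 kcal/mol barrier in electronic energy and a barrier of 14.1 kcal/mol in free energy at 298 K, low modes after Grimme.

A: The barrier belongs to a single starting conformer.

B: And how did the forecast do on that cost?

A: The guess of 7.5 kcal/mol for the barrier in electronic energy was 5.0 kcal/mol too low.

B: Which level stands behind these energies?

A: The potential was built to copy ωB97M-V/def2-TZVPD.

B: Where does the path end?

A: The end lies at 0.5 kcal/mol in electronic energy against the start, which counts as level. The free energy of the step at 298 K comes to 0.4 kcal/mol.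

B: What was left out?

A: Only this passage was computed, not the one that brings C6 past C4.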